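Bonds to make and break, by label, from `[CH:1]#[N+:9][CH2-:2].COc1ccc(C[C:5]#[CH:3])cc1>>COc1ccc(C[C:5]2=[CH:3][CH:1]=[N:9][CH2:2]2)cc1`: C1-C3 and C2-C5 form. As drawn, from left to right, this step is a 1,3-dipolar cycloaddition of a nitrile ylide to an alkyne. Start with the ylide, a chain of three atoms, C1, N9 and C2, with no substituent beyond hydrogen. C1 carries one hydrogen and a triple bond to N9. N9 has the formal positive charge and a single bond to C2. C2 is a methylene end with the formal negative charge. Now the alkyne, which is terminal. C3 carries one hydrogen. C5 carries a methylene group, and that methylene links it to a benzene ring with a methoxy group para to it. The benzene ring and the methoxy group hold none of the labelled atoms. Note which ends pair up: C1, with its hydrogen, bonds to the terminal C3, while C2 bonds to C5, the alkyne carbon with the substituent. Nothing breaks outright. C3-C5 is drawn triple in the alkyne and double in the product, and the triple bond from C1 to N9 is drawn double there too. The product is neutral and holds a five-membered ring of four carbons and one nitrogen, with two double bonds in it. Around that ring, C5 now bears the methylene with its methoxyphenyl group, C3 and C1 bear one hydrogen each, C2 bears two hydrogens, and N9 bears none. In this class two molecules meet at the saddle point; level, geometries and harmonic frequencies: B3LYP-D3(BJ)/def2-SVP, gas phase; both barriers count from the separated molecules. The energy that vibrations keep at absolute zero, the zero-point energy, differs between starting point and saddle point: that difference is added. In electronic energy 6.3 kcal/mol, with zero-point energy 7.6 kcal/mol: this reaction's correction comes to +1.3 kcal/mol. Four in five of 31 counted reactions of the class show a correction from +0.4 kcal/mol to +1.1 kcal/mol, median +0.7 kcal/mol. A margin of 0.4 kcal/mol around the electronic barrier plus 0.7 kcal/mol took in at least four in five of these reactions: keep it for a further reaction. For this reaction the sum is 7.0 kcal/mol, the computed barrier 7.6 kcal/mol: a gap of 0.6 kcal/mol, outside the margin.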